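`N#C[c:4]1[cH:3][cH:5]o[cH:7]1.C[C:2]([N+](=O)[O-])=[CH2:6]`

Six atoms form the ring in which the bonds change at the saddle point: C5, C3, C4 and C7 of the furan, C2 and C6 of the nitroalkene. The furan is `N#C[c:4]1[cH:3][cH:5]o[cH:7]1`, with its cyano group on C4 and the ring oxygen between C5 and C7. Its partner is `C[C:2]([N+](=O)[O-])=[CH2:6]`, where C2 carries both the methyl and the nitro group and C6 is the plain methylene end.

Reading the product `C[C@:2]1([N+](=O)[O-])[C@H:5]2O[C@H:7]([C:4](C#N)=[CH:3]2)[CH2:6]1` against these two tells what has to happen. C5-C2 forms and C7-C6 forms. C5-C3 drops to a single bond, C4-C7 drops to a single bond, and C2-C6 drops to a single bond. C3-C4 rises to a double bond. The oxygen ends up as a bridge between C5 and C7, and the approach located is the exo one.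

For anyone planning around such a cycloaddition, the practical questions are plain. How high is the barrier? How does that number depend on the level at which it is evaluated? What does the product side give back?

A word on conventions before any energy: unless something else is named, an energy here is an electronic energy at B3LYP-D3(BJ)/def2-SVP in the gas phase, and a barrier is counted from the separated molecules. All structures were optimised at that level, and the other levels are single points on them.

For the climb, keeping the structures of the saddle point and of the minima on both sides as B3LYP-D3(BJ)/def2-SVP gave them, the barrier in electronic energy above the separated molecules in the gas phase is 14.9 kcal/mol at B3LYP-D3(BJ)/def2-SVP, 24.2 kcal/mol at B3LYP/def2-SVP and 11.5 kcal/mol at PBE0-D3(BJ)/def2-SVP.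

What is the share of the dispersion correction in this? By the computed difference, at B3LYP-D3(BJ)/def2-SVP, in electronic energy, the D3(BJ) dispersion term lowers the barrier, counted from the separated molecules, by 9.3 kcal/mol.

Next comes the other hybrid, with its dispersion term kept: in electronic energy in the gas phase, the change from B3LYP-D3(BJ)/def2-SVP to PBE0-D3(BJ)/def2-SVP//B3LYP-D3(BJ)/def2-SVP lowers the barrier, counted from the separated molecules, by 3.4 kcal/mol.

Now the product side, taken in the same sequence of levels. With the geometry's own method the cycloadduct comes out with a reaction energy of -10.5 kcal/mol in electronic energy between the separate, relaxed molecules of the two sides at B3LYP-D3(BJ)/def2-SVP in the gas phase. Leaving out the dispersion term, the calculation finds a reaction energy of -1.8 kcal/mol in electronic energy between the separate, relaxed molecules of the two sides at B3LYP/def2-SVP//B3LYP-D3(BJ)/def2-SVP in the gas phase. The third evaluation yields a reaction energy of -19.5 kcal/mol in electronic energy between the separate, relaxed molecules of the two sides at PBE0-D3(BJ)/def2-SVP//B3LYP-D3(BJ)/def2-SVP in the gas phase.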